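`Clc1ccc(S[C:6]([O:5][CH2:9][CH:8]=[CH2:2])=[S:7])cc1`

How does the allyl group get from O5 to S7 in `Clc1ccc(S[C:6]([O:5][CH2:9][CH:8]=[CH2:2])=[S:7])cc1>>Clc1ccc(S[C:6](=[O:5])[S:7][CH2:2][CH:8]=[CH2:9])cc1`?

Start with the bonds that have to be made and broken: S7-C2 forms and O5-C9 breaks. Now let us read the rest off the drawing, slowly. In the reactant, C6 carries O5, S7 and the sulfur of the chlorophenyl thio group. That sulfur and its ring carry no labels, and they are drawn alike on both sides. O5 holds the chain through C9, the methylene carbon. C8 is the next carbon along the chain, and C2 is the terminal carbon of its double bond.

Compare the two sides, one bond at a time. C6-O5 is drawn single in the reactant and double in the product, while S7-C6 is drawn double in the reactant and single in the product. The chain shows the same kind of exchange: C9-C8 is drawn single in the reactant and double in the product, and C8-C2 is drawn double in the reactant and single in the product. The chain is therefore attached to S7 through C2, its other end. S7, C6, O5, C9, C8 and C2 are the reacting atoms, and in the calculation they form a ring of six atoms at the transition state, laid out as a boat.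

The step drawn here, read from left to right, is a concerted [3,3] rearrangement of an O-allylic thiono compound to the S-allylic thiolo compound.

Before we walk along the path, we need two conventions for the numbers. What follows is electronic energy at B3LYP-D3(BJ)/def2-SVP in the gas phase wherever nothing else is named, with each barrier counted from the minimum at the reactant end of the path. Bond orders are Wiberg bond orders in the IAO basis.

Now keep your eye on S7-C2 and O5-C9. At 4% of the stretch of the path in which the bonds change the electronic energy at B3LYP-D3(BJ)/def2-SVP in the gas phase is 15.1 kcal/mol above the minimum at the reactant end of the path, with S7-C2 at 2.80 Å (bond order 0.06), O5-C9 at 1.52 Å (0.82).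

Where does the transition state lie? The transition state lies at 35% of the stretch of the path in which the bonds change.

And how far have S7-C2 and O5-C9 changed there? The two forming and breaking bonds have made 41% of their change in bond order at the transition state, on average: by that measure (under 40% early, over 60% late) it is central; where it lies on the way, in per cent of the stretch, is another measure.

How high is the barrier? The climb comes out as a barrier in electronic energy above the minimum at the reactant end of the path at B3LYP-D3(BJ)/def2-SVP in the gas phase that comes to 24.9 kcal/mol. Beside it stands a barrier in electronic energy above the minimum at the reactant end of the path at ωB97M-V/def2-TZVP//B3LYP-D3(BJ)/def2-SVP in the gas phase that comes to 30.3 kcal/mol. The path has a single stage.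

Past the transition state, the atoms to look at are S7 and C2, with O5 and C9 beside them. At 97% of the stretch of the path in which the bonds change the electronic energy at B3LYP-D3(BJ)/def2-SVP in the gas phase is 4.2 kcal/mol above the minimum at the reactant end of the path, with S7-C2 at 1.99 Å (bond order 0.88), O5-C9 at 2.47 Å (0.03). At 97% of that stretch the path is not yet at its end: the energy there lies 18.1 kcal/mol above the minimum at the product end of the path. The step as a whole has a reaction energy in electronic energy between the minima at the two ends of the path at B3LYP-D3(BJ)/def2-SVP in the gas phase that comes to -13.9 kcal/mol.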